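The allyl member is drawn as `C=CC[N:9]=[N+:8]=[N-:3].C[C:7]#[CH:2]>>C=CC[n:9]1[n:8][n:3][cH:2][c:7]1C`, and the isopropyl member as `CC(C)[N:9]=[N+:8]=[N-:3].C[C:7]#[CH:2]>>CC(C)[n:9]1[n:8][n:3][cH:2][c:7]1C`. As drawn, from left to right, either reaction is a 1,3-dipolar cycloaddition of an azide to an alkyne.

Both members share one alkyne, propyne, with a methyl group on C7 and a hydrogen on C2, and one azide chain, N9, N8 and N3, drawn with the formal positive charge on N8 and the formal negative charge on N3. Two bonds form, N9-C7 and N3-C2. No bond breaks: the C7-C2 triple bond and the N9-N8 and N8-N3 double bonds remain as bonds of the new ring. The one group that is changed sits directly on N9, an atom that gains a bond: an allyl group, joined through its methylene carbon and carrying a terminal carbon-carbon double bond that stays untouched, in the allyl member; an isopropyl group, joined through its central carbon, in the isopropyl member. Each product is a triazole, a five-membered ring of N9, N8, N3, C2 and C7, with the changed group on N9, the methyl group on C7 next to it and the hydrogen on C2.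

Electronic energy and the gas phase apply to every barrier here; gaps of 1.0 kcal/mol or less are left uncalled; for either member a barrier is the height above the separated molecules; the energies at both levels rest on the geometries optimised at B3LYP-D3(BJ)/def2-SVP. The allyl member's barrier stands at 13.7 kcal/mol and the isopropyl member's at 14.8 kcal/mol at B3LYP-D3(BJ)/def2-SVP: the allyl member has the lower barrier, by 1.1 kcal/mol. At B3LYP-D3(BJ)/def2-TZVP one finds a barrier of 17.9 kcal/mol for the allyl member and of 18.7 kcal/mol for the isopropyl member; with 0.8 kcal/mol between the two, the barriers are too close to call. The barriers move by +4.2 kcal/mol for the allyl member and by +3.9 kcal/mol for the isopropyl member between B3LYP-D3(BJ)/def2-SVP and B3LYP-D3(BJ)/def2-TZVP; taken as the isopropyl member's barrier less the allyl member's, the gap is +1.1 kcal/mol at B3LYP-D3(BJ)/def2-SVP and +0.8 kcal/mol at B3LYP-D3(BJ)/def2-TZVP, a move of 0.3 kcal/mol. Across 420 counted pairs of 327 reactions in this class, by size, the median move is 3.9 kcal/mol for a barrier and 0.3 kcal/mol for a gap, and eight gaps of ten move by 0.7 kcal/mol or less; counted over the 226 pairs whose gap is called at B3LYP-D3(BJ)/def2-SVP: the same order at B3LYP-D3(BJ)/def2-TZVP in 183, the other order in 1, too close to call in 42; this pair is one of those counted. Should a further pair of this class come up, carry the gap over from B3LYP-D3(BJ)/def2-SVP to B3LYP-D3(BJ)/def2-TZVP unchanged and allow 0.7 kcal/mol, which covers eight cases of ten; against a gap's 0.3 kcal/mol, a barrier's own median move is 3.9 kcal/mol: twice as much or more; the 0.7 kcal/mol comes from the spread of the gaps' moves and says nothing of the error of either level. Here the gap moves by 0.3 kcal/mol, which is within the allowance of 0.7 kcal/mol; and the order that is called at B3LYP-D3(BJ)/def2-SVP cannot be called at B3LYP-D3(BJ)/def2-TZVP.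

How often such an estimate holds was counted on some computed cases of the class; for further cases it may hold less often.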